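Start with the reaction as drawn: `Fc1ccccc1-[c:5]1nc[cH:4][n:8][n:1]1.C1CC1[C:7]#[CH:6]>>Fc1ccccc1-[c:5]1nc[cH:4][c:7](C2CC2)[cH:6]1.[N:8]#[N:1]`. Partner A is `Fc1ccccc1-[c:5]1nc[cH:4][n:8][n:1]1`, which bears N1, C4, C5 and N8, and partner B is `[CH:6]#[C:7]C1CC1`, which bears C6 and C7. Look first at what sits on the reacting atoms. In partner A, C5 carries the fluorophenyl group and stands between N1 and the third ring nitrogen. C4 carries a hydrogen and is bonded to N8, and N8 is bonded to N1. In partner B, C7 carries the cyclopropyl group and C6 carries a hydrogen. Now, what has to change? C5-C6 and C4-C7 form, C5-N1 and N8-C4 break, and N1 and N8 leave as dinitrogen. The product ring is six-membered and has one nitrogen.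

The step drawn here, read from left to right, is a Diels-Alder reaction of a triazine or pyridazine with an alkyne in which dinitrogen leaves in the same kinetic step. From the saddle point the path followed at this level leads down to the aromatic ring and dinitrogen; at the bicyclic adduct's geometry, far below the saddle point, it crosses a nearly flat shelf, falling only a little, without stopping at a minimum: on this path cycloaddition and loss of dinitrogen are one step.

That leaves you with some open questions. Do the two new bonds form at the same pace? Do the two breaking bonds keep pace with them? Where between reactant and product does the saddle point lie? Which partner costs more to bend into shape?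

Begin with the ring bonds that must break: partner A has a C5-N1 distance of 1.35 Å at the reactant end of the path and an N8-C4 distance of 1.33 Å. Move along the path and the optimised structure has C5-C6 at 2.14 Å and C4-C7 at 2.17 Å and C5-N1 at 1.40 Å and N8-C4 at 1.38 Å at the transition state.

How far has each bond come? By bond order is meant the Wiberg bond order in the IAO basis, by charge the IAO charge, at B3LYP-D3(BJ)/def2-SVP. C5-C6 has made 26% of its change in bond order at the transition state, and C4-C7 has made 25% of its change in bond order. For the breaking bonds, C5-N1 has made 15% of its change in bond order, and N8-C4 has made 15% of its change in bond order. What about the timing within each pair? Along the path C5-C6 and C4-C7 change together, and along the path N8-C4 and C5-N1 change together. Across the two pairs, along the path C5-N1 lags behind C5-C6, and along the path C4-C7 changes before N8-C4.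

So where does the saddle point lie? On average the four forming and breaking bonds stand at 20% of their change in bond order at the transition state, and the saddle point is early. The path runs in two stages through a single transition state, with no minimum between them.

Now you can ask about energy. The level is ωB97X-D/def2-TZVP//B3LYP-D3(BJ)/def2-SVP in the gas phase, the energies are given in electronic energy and a barrier is counted from the separated molecules, unless something else is named. How high is the climb? The calculation gives a barrier that comes to 24.5 kcal/mol above the separated molecules, in electronic energy at ωB97X-D/def2-TZVP//B3LYP-D3(BJ)/def2-SVP in the gas phase.

And the cost of bending each partner? The electronic distortion energy of partner B at B3LYP-D3(BJ)/def2-SVP in the gas phase, 13.3 kcal/mol, is smaller than that of partner A, 22.4 kcal/mol. Set against these costs stands an electronic interaction energy of -16.5 kcal/mol between the two distorted partners at the transition state at B3LYP-D3(BJ)/def2-SVP in the gas phase.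

Where does the step end? It ends with a -102.7 kcal/mol reaction energy between the separate, relaxed molecules of the two sides, in electronic energy at ωB97X-D/def2-TZVP//B3LYP-D3(BJ)/def2-SVP in the gas phase.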